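Start with what the drawing gives you, the groups on and next to the reacting atoms: `C[C@:5]12[C@H](C3CCC3)C[C@H:8]([CH:1]=[N:2]1)[N:7]=[N:4]2>>C[C:5]1=[N:2][CH:1]=[CH:8]C[C@H]1C1CCC1.[N:7]#[N:4]`. As drawn, from left to right, this step is a retro-Diels-Alder loss of dinitrogen from the bicyclic adduct of an azine and an alkene. What sits on C5? A methyl group, and beside C5 stands a ring carbon that bears a cyclobutyl group. C8 holds one hydrogen and has a methylene group as its neighbour. C1 holds one hydrogen too, and N2 carries no substituent. What is the molecule on the left? It is a single bicyclic molecule with C5 and C8 as bridgeheads, and three bridges of two atoms run between them: N4 and N7 with their double bond, N2 and C1 with theirs, and the methylene group with the carbon that bears the cyclobutyl group. On the right you have two molecules. One is dinitrogen, made of N4 and N7. The other is a six-membered ring with one nitrogen atom and two double bonds. Which bonds are gone? C5-N4 breaks, and N7-C8 breaks. Which bonds are new? No pair of atoms is newly joined; the remaining changes are in the orders of bonds between atoms already bonded. N4-N7 rises to a triple bond. C5-N2 rises to a double bond, C8-C1 rises to a double bond, and C1-N2 drops to a single bond. Each reaction energy is taken between the separate, relaxed molecules of the two sides; the comparison is of electronic energies in the gas phase; one set of geometries, optimised at B3LYP-D3(BJ)/def2-SVP, serves both levels. This step's reaction energy reads -31.8 kcal/mol at B3LYP-D3(BJ)/def2-SVP and -34.8 kcal/mol at ωB97M-V/def2-TZVP, a shift of -3.0 kcal/mol. Over 538 counted steps of this class, the same change of level shifts the reaction energy by -3.1 kcal/mol in the median, by -3.6 kcal/mol to -2.4 kcal/mol in eight of ten; this step is among those counted and lies inside that span. For a further step in this class, the reaction energy at ωB97M-V/def2-TZVP is estimated as the one at B3LYP-D3(BJ)/def2-SVP less 3.1 kcal/mol; 0.7 kcal/mol is the margin, that span's farthest reach from its median; the margin is on the shift between the two levels alone, not on how accurate either level is. On this step: -31.8 kcal/mol less 3.1 kcal/mol gives -34.9 kcal/mol, where ωB97M-V/def2-TZVP gives -34.8 kcal/mol, 0.1 kcal/mol away, inside the margin.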